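`F/[CH:9]=[CH:3]/[CH:6]=[CH2:8].C=CC(=O)[CH:7]=[CH2:2]>>C=CC(=O)[C@@H:7]1[CH2:8][CH:6]=[CH:3][C@H:9](F)[CH2:2]1`

`CO/[CH:9]=[CH:3]/[CH:6]=[CH2:8].C=CC(=O)[CH:7]=[CH2:2]>>C=CC(=O)[C@H:7]1[CH2:8][CH:6]=[CH:3][C@@H:9](OC)[CH2:2]1`

The two reactions drawn here belong to one class: read from left to right, each is a Diels-Alder reaction.

The two reactions differ in one group, on C9 of the diene: the fluoro member has a fluorine atom there, the methoxy member a methoxy group bound through its oxygen. In each reaction the diene is a chain of four carbons, C9, C3, C6 and C8, with double bonds at C3-C9 and C8-C6; C8 is an unsubstituted methylene end. The partner in both is divinyl ketone, a carbonyl group flanked by two vinyl groups, of which one, C7-C2, reacts and the other stays as drawn. In both members the new bond C8-C7 forms and the new bond C9-C2 forms. No pair of bonded atoms comes apart. C3-C9 drops to a single bond, C8-C6 drops to a single bond, C7-C2 drops to a single bond, and C6-C3 rises to a double bond. The changed group stands directly on a reacting atom, C9, which gains a bond. Each product is a cyclohexene, a ring of six carbons, C7, C8, C6, C3, C9 and C2, with its double bond at C6-C3. C9 carries the fluorine atom or the methoxy group, C7 carries the carbonyl group with its vinyl group, and C2 lies between these two ring atoms.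

The geometries come from B3LYP-D3(BJ)/def2-SVP for both levels; gaps of 1.0 kcal/mol or less are left uncalled; the two barriers have one kind of zero: the separated molecules; the numbers compared are electronic energies in the gas phase. The fluoro member's barrier stands at 13.6 kcal/mol and the methoxy member's at 15.2 kcal/mol at M06-2X/def2-TZVP; the fluoro member's is the lower by 1.6 kcal/mol. At ωB97M-V/def2-TZVP the calculation gives 15.0 kcal/mol for the fluoro member and 16.5 kcal/mol for the methoxy member; between the two lies a gap of 1.5 kcal/mol, the fluoro member being the lower. From M06-2X/def2-TZVP to ωB97M-V/def2-TZVP the fluoro member's barrier moves by +1.4 kcal/mol and the methoxy member's by +1.3 kcal/mol; taken as the methoxy member's barrier less the fluoro member's, the gap is +1.6 kcal/mol at M06-2X/def2-TZVP and +1.5 kcal/mol at ωB97M-V/def2-TZVP, a move of 0.1 kcal/mol. With 3,577 pairs of 3,821 reactions of this class counted, barriers move by 0.8 kcal/mol in the median, gaps by 0.2 kcal/mol, each taken without its sign; in eight of ten pairs the gap moves by 0.3 kcal/mol at most; of the 1,957 pairs whose gap is called at M06-2X/def2-TZVP, the order is kept at ωB97M-V/def2-TZVP by 1,832, turned round by none and too close to call for 125; this pair is among those counted. Should a further pair of this class come up, the gap at ωB97M-V/def2-TZVP is estimated as the gap at M06-2X/def2-TZVP, plus or minus 0.3 kcal/mol in eight cases of ten; a single barrier is another matter: its median move, 0.8 kcal/mol, is at least twice the gap's, 0.2 kcal/mol; the 0.3 kcal/mol comes from the spread of the gaps' moves and holds nothing of the error of either level. With 0.1 kcal/mol, the move of this pair's gap lies within the 0.3 kcal/mol that eight of ten keep; the pair's order holds: the fluoro member has the lower barrier at M06-2X/def2-TZVP and at ωB97M-V/def2-TZVP.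

How often such an estimate holds was counted on some computed cases of the class; for further cases it may hold less often.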